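Notes on this one, starting from the left-hand molecule, `c1c[c:4]([S@@+:3]([CH2-:5])[CH2:2][CH3:1])ccn1`. Three groups sit on S3: a pyridine ring bound through its carbon C4, a methylene C5 with two hydrogens, and an ethyl group bound through C2, whose methyl end C1 carries H1. The ring nitrogen stands opposite C4 in the six-membered ring. The whole step with labels: `c1c[c:4]([S@@+:3]([CH2-:5])[CH2:2][CH3:1])ccn1>>c1c[c:4]([S:3][CH3:5])ccn1.[CH2:2]=[CH2:1]`. The step drawn here, read from left to right, is an alpha',beta elimination of a free sulfonium ylide over five centres, the ylide carbon taking the beta hydrogen, giving an alkene and a sulfide. Charges as drawn: S3 has the formal plus and C5 the formal minus, so the molecule is neutral overall, and S3 has its configuration specified in the drawing. The right side holds two molecules with no formal charges. One is `c1c[c:4]([S:3][CH3:5])ccn1`, a sulfide with S3 bound to C4 and C5. The other is `[CH2:2]=[CH2:1]`, ethene, built from C1 and C2. H1 passes from C1 to C5: H1-C5 is the new bond on the product side, and H1-C1 is gone. C5 ends up as a methyl group on sulfur. C2-S3 is gone as well, and C1-C2 rises to a double bond, with two hydrogens left on each of its carbons. A reaction energy is the difference between the separate, relaxed molecules of the two sides; the energies are electronic, in the gas phase; both levels are run on one set of geometries, from B3LYP-D3(BJ)/def2-SVP. For this step the calculation gives a reaction energy of -31.2 kcal/mol at B3LYP-D3(BJ)/def2-SVP and of -28.7 kcal/mol at B3LYP-D3(BJ)/def2-TZVP: a shift of +2.5 kcal/mol. Among the 50 steps counted for this class, shifts run from +0.7 kcal/mol to +2.6 kcal/mol in eight cases of ten, with a median of +2.0 kcal/mol; this step is among those counted and lies inside that span. For a further step of this class, its reaction energy at B3LYP-D3(BJ)/def2-SVP plus 2.0 kcal/mol stands for the one at B3LYP-D3(BJ)/def2-TZVP, with a margin of 1.3 kcal/mol, that span's farthest reach from its median; the margin tells how well the one level can stand in for the other in this class, not how accurate either is. For this step the rule yields -31.2 kcal/mol plus 2.0 kcal/mol, that is -29.2 kcal/mol; the calculation at B3LYP-D3(BJ)/def2-TZVP has -28.7 kcal/mol, 0.5 kcal/mol away, inside the margin.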